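`C[c:5]1[cH:9][cH:6]c(=O)o[cH:4]1.c1csc([C:7]#[CH:8])c1>>C[C:5]1=[CH:9][C@@H:6]2C(=O)O[C@H:4]1[CH:8]=[C:7]2c1cccs1`

`O=c1o[cH:4][c:5](F)[cH:9][cH:6]1.c1csc([C:7]#[CH:8])c1>>O=C1O[C@@H:4]2[C:5](F)=[CH:9][C@H:6]1[C:7](c1cccs1)=[CH:8]2`

Taken from left to right as drawn, the one reaction is a Diels-Alder reaction of a 2-pyrone with an alkyne and so is the other.

The methyl member and the fluoro member differ in one group on the pyrone ring: the methyl member has a methyl group on C5, the fluoro member a fluoro group on the same carbon. The left-hand side of each member holds two separate molecules, a pyrone with its six-membered ring of five carbons and one oxygen, and a terminal alkyne that carries a thiophene ring. In the pyrone, C4 is bonded to the ring oxygen, C6 to the carbonyl carbon, and C9 stands between C5 and C6. In the alkyne, C7 carries the thiophene ring and C8 the terminal hydrogen. The right-hand side of each member is one bridged bicyclic molecule. Two bonds form, C6-C7 and C4-C8; they close a carbocycle of C4, C5, C9, C6, C7 and C8, and the ester unit of the pyrone links C4 and C6 as a bridge. No bond between two atoms is gone as drawn. C7-C8, a triple bond on the left-hand side, is a double bond on the right-hand side. C9-C5 is a double bond on the right-hand side, and C6-C9 and C5-C4 are single bonds there. The changed group sits on C5 on each side. No new bond ends on C5; it is directly bonded to C4, an end of C4-C8, and one atom, C9, separates it from C6, an end of C6-C7.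

The four reaction energies are computed at B3LYP-D3(BJ)/def2-SVP for the gas phase; the four numbers rest on the structures optimised at B3LYP-D3(BJ)/def2-SVP, on which the harmonic frequencies are computed at the same level; a difference of 1.0 kcal/mol or less is too close to call; above that, the lower reaction energy is the more negative or less positive one; right-hand side less left-hand side, taken between the separate, relaxed molecules of the two sides: that is either member's reaction energy; each free energy is that of ideal gases at 1 atm and 298.15 K; both reactions join two molecules into one; the entropy lost with the free motion of two molecules enters only the free energy, with a plus sign. The reaction energies in electronic energy are -39.8 kcal/mol (the methyl member) and -41.2 kcal/mol (the fluoro member), so that the fluoro member lies 1.4 kcal/mol lower. The methyl member's reaction energy in free energy amounts to -21.9 kcal/mol, the fluoro member's to -23.2 kcal/mol; the fluoro member's reaction energy is the lower of the two, by 1.3 kcal/mol. Subtracting the methyl member's reaction energy from the fluoro member's gives the energy of a formal exchange: the fluoro member's reaction forwards, the methyl member's backwards. On going from electronic energy to free energy the reaction energy of the methyl member shifts by +17.9 kcal/mol, the one of the fluoro member by +18.0 kcal/mol; the difference reads -1.4 kcal/mol in electronic energy and -1.3 kcal/mol in free energy and so changes by 0.1 kcal/mol. For 533 pairs from 315 reactions of the class, the median shift of a reaction energy is 17.9 kcal/mol in size, the median change of a difference 0.6 kcal/mol; eight in ten differences change by 1.9 kcal/mol or less; a lower member is named in electronic energy in 414 pairs; in free energy that member stays lower in 359, gives way in 2, and the call is too close in 53; this pair was itself counted. In the case of one more pair from this class, the difference in electronic energy serves as the estimate in free energy, to within 1.9 kcal/mol eight times out of ten; the lower member stays the lower in 359 of 414 pairs that can be ranked; for a single reaction energy the median shift is 17.9 kcal/mol, two times the difference's 0.6 kcal/mol or more; the 1.9 kcal/mol reflects how the differences scatter, not how accurate the harmonic treatment is. This pair: a change of 0.1 kcal/mol in the difference, within the 1.9 kcal/mol that covers eight pairs in ten; and the fluoro member keeps the lower reaction energy from electronic energy to free energy.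

How often such an estimate holds was counted on some computed cases of the class; for further cases it may hold less often.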